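Which bonds have to be made and broken in `O=C1CC[N+:7](=[CH2:1])[N-:6]1.CN(C)C(=O)[C:2]#[CH:5]>>CN(C)C(=O)[C:2]1=[CH:5][N:6]2C(=O)CC[N:7]2[CH2:1]1`?

As drawn, from left to right, this step is a 1,3-dipolar cycloaddition of an azomethine imine to an alkyne. C1-C2 forms and N6-C5 forms. C1-N7 drops to a single bond, C2-C5 drops to a double bond, and no bond has to be broken as drawn. One reactant, `[CH2:1]=[N+:7]1CCC(=O)[N-:6]1`, is a five-membered ring of N6, N7, two ring methylene carbons and a carbonyl carbon. N7 bears the positive formal charge and a double bond out of the ring to the methylene end C1. N6 bears the negative formal charge and is bonded to the carbonyl carbon. The other reactant, `[CH:5]#[C:2]C(=O)N(C)C`, is a terminal alkyne: C5 carries one hydrogen, and C2 carries the dimethylamide group through its carbonyl carbon. In the product, `CN(C)C(=O)[C:2]1=[CH:5][N:6]2C(=O)CC[N:7]2[CH2:1]1`, a new five-membered ring holds C1, C2, C5, N6 and N7, and it shares N6 and N7 with the ring of the reactant. C1 is bonded to N7 and C2.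

A barrier is counted from the separated molecules; no structure was relaxed in a solvent model: each such model acts on the gas-phase geometries as they are; the barriers told here are electronic energies, all at B3LYP-D3(BJ)/def2-SVP. For this step the calculation gives a barrier of 7.9 kcal/mol in a conductor-like polarizable continuum model of acetonitrile and of 7.2 kcal/mol in the SMD (solvation model based on density) continuum model of acetonitrile, a shift of -0.7 kcal/mol with the change of model. Among the steps counted for the class, 207 in all, the barrier shifts by a median of -0.7 kcal/mol, in eight of ten steps by -1.3 kcal/mol to -0.3 kcal/mol; this step is one of the counted; it lies within that span. For a further step that belongs to this class, take 0.7 kcal/mol off its barrier in the conductor-like model of acetonitrile to estimate the one in the SMD model of acetonitrile, plus or minus 0.6 kcal/mol (so far does the span reach from its median); the margin takes up the spread of the shift: how near a continuum model comes to a real solvent is another matter; at 0.6 kcal/mol the margin is over half of the median's 0.7 kcal/mol: the rule says which way the barrier shifts rather than how far. For the step at hand, 7.9 kcal/mol less 0.7 kcal/mol gives 7.2 kcal/mol, the very value computed in the SMD model of acetonitrile, to the tenth; the barrier in the conductor-like model of acetonitrile, left as it is, lies 0.7 kcal/mol from the value computed in the SMD model of acetonitrile.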